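`CC(=O)C[S:2][O:9][CH2:3][C:5]#[CH:7]`

Five atoms make up the ring in which the bonds change at the transition state: S2, O9, C3, C5 and C7. The drawing gives the whole change: `CC(=O)C[S:2][O:9][CH2:3][C:5]#[CH:7]>>CC(=O)C[S@:2]([CH:7]=[C:5]=[CH2:3])=[O:9]`. The step drawn here, read from left to right, is a [2,3]-sigmatropic rearrangement of a propargylic sulfenate to an allenyl sulfoxide. On the left, O9 links S2 to the methylene carbon C3, and C3 carries the triple bond between C5 and the terminal carbon C7. The sulfur also holds a chain that ends in a ketone, and that chain is drawn alike on both sides. On the right, S2 is bonded to C7, O9 sits on sulfur alone, and C3 has become the terminal methylene of the allene. So C7-S2 forms and C3-O9 breaks. In the same step C5-C3 rises to a double bond and O9-S2 rises to a double bond, while C7-C5 is drawn triple on the left and double on the right.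

How high is the climb through this ring, and what is meant by the barrier of one saddle point? Which kind of energy is quoted, and from which starting point? Barriers are counted from the reactant at its lowest located minimum; unless something else is named they are given in electronic energy, in the gas phase, at ωB97M-V/def2-TZVP//B3LYP-D3(BJ)/def2-SVP. On that footing the calculation finds a 24.1 kcal/mol barrier in electronic energy above the reactant at its lowest located minimum at ωB97M-V/def2-TZVP//B3LYP-D3(BJ)/def2-SVP in the gas phase.

Now the same saddle point in other kinds of energy. Zero-point energy comes in next, and the step then shows a 22.5 kcal/mol barrier in electronic energy with zero-point energy above the reactant at its lowest located minimum at ωB97M-V/def2-TZVP//B3LYP-D3(BJ)/def2-SVP in the gas phase. Going from electronic energy to electronic energy with zero-point energy at B3LYP-D3(BJ)/def2-SVP in the gas phase lowers the barrier, counted from the reactant at its lowest located minimum, by 1.6 kcal/mol. Enthalpy is the next kind, with a 22.1 kcal/mol barrier in enthalpy above the reactant at its lowest located minimum at ωB97M-V/def2-TZVP//B3LYP-D3(BJ)/def2-SVP in the gas phase. Going from electronic energy to enthalpy at B3LYP-D3(BJ)/def2-SVP in the gas phase lowers the barrier, counted from the reactant at its lowest located minimum, by 2.0 kcal/mol. Free energy comes after that, and here the computed value is a 23.5 kcal/mol barrier in free energy (harmonic, 1 atm) above the reactant at its lowest located minimum at ωB97M-V/def2-TZVP//B3LYP-D3(BJ)/def2-SVP in the gas phase. Going from electronic energy to free energy (harmonic, 1 atm) at B3LYP-D3(BJ)/def2-SVP in the gas phase moves the barrier, counted from the reactant at its lowest located minimum, by 0.6 kcal/mol, which counts as about the same.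

The treatment of low modes after Grimme gives each vibration an entropy between that of a harmonic oscillator and that of a free rotor, closer to the rotor the softer the vibration, while zero-point energy and enthalpy stay harmonic. With that treatment the step has a 23.0 kcal/mol barrier in free energy (low modes after Grimme, 1 atm) above the reactant at its lowest located minimum at ωB97M-V/def2-TZVP//B3LYP-D3(BJ)/def2-SVP in the gas phase. Going from electronic energy to free energy (low modes after Grimme, 1 atm) at B3LYP-D3(BJ)/def2-SVP in the gas phase lowers the barrier, counted from the reactant at its lowest located minimum, by 1.1 kcal/mol. The last setting is the standard state, and the calculation has a 23.5 kcal/mol barrier in free energy (harmonic, 1 M) above the reactant at its lowest located minimum at ωB97M-V/def2-TZVP//B3LYP-D3(BJ)/def2-SVP in the gas phase. Beside it stands a 23.0 kcal/mol barrier in free energy (low modes after Grimme, 1 M) above the reactant at its lowest located minimum at ωB97M-V/def2-TZVP//B3LYP-D3(BJ)/def2-SVP in the gas phase.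

From where is the barrier counted? One molecule reacts here, and the path has its own minimum at the reactant end. A count from that point comes to a 24.1 kcal/mol barrier in electronic energy above the minimum at the reactant end of the path at ωB97M-V/def2-TZVP//B3LYP-D3(BJ)/def2-SVP in the gas phase.

Where does the step lead? The step carries a reaction energy of 5.4 kcal/mol in electronic energy between the minima at the two ends of the path at B3LYP-D3(BJ)/def2-SVP in the gas phase. The calculation also gives a reaction energy of -3.0 kcal/mol in electronic energy between the minima at the two ends of the path at ωB97M-V/def2-TZVP//B3LYP-D3(BJ)/def2-SVP in the gas phase.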